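Notes to self on this one. Start at the reactant end, with the two partners as drawn: `C[C:5]#[N+:9][S-:1].C[C:4](c1ncco1)=[O:2]>>C[C:5]1=[N:9][S:1][O:2][C@:4]1(C)c1ncco1`.

The left partner first. C5 carries a methyl group and is triple-bonded to N9. N9 holds the formal positive charge and is bonded to S1, which holds the formal negative charge. The right partner is a ketone. C4 is its carbonyl carbon, double-bonded to O2, and it bears a methyl group and a five-membered ring with one nitrogen and one oxygen in it. That ring is drawn alike on both sides of the arrow, and none of its atoms has a label.

The step drawn here, read from left to right, is a 1,3-dipolar cycloaddition of a nitrile sulfide to a carbonyl group. This way round is computed here as a rival to the other one; whether partners of these two kinds take it in an experiment is not said here.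

Now the bookkeeping. Two bonds form: C5-C4 and S1-O2. The product holds a second five-membered ring beside the one already there. Going round it, C5 is joined to N9, N9 to S1, S1 to O2, O2 to C4, and C4 back to C5. In the drawing, C5-N9 goes from triple to double, and C4-O2 drops to a single bond. The formal charges on N9 and S1 are gone on the right of the arrow, and C4 is drawn there as a stereocentre.

A note on conventions: what follows is electronic energy at B3LYP-D3(BJ)/def2-SVP in the gas phase wherever nothing else is named, with each barrier counted from the complex of the two partners. By bond order is meant the Wiberg bond order in the IAO basis, by charge the IAO charge.

Two atom pairs to watch along the path: C5 with C4, and S1 with O2. At 3% of the stretch of the path in which the bonds change the electronic energy at B3LYP-D3(BJ)/def2-SVP in the gas phase is 10.0 kcal/mol above the complex of the two partners, with C5-C4 at 2.64 Å (bond order 0.05), S1-O2 at 2.72 Å (0.06).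

Where does the transition state lie? The transition state lies at 53% of the stretch of the path in which the bonds change.

By bond order, how far has the transition state come? The two forming bonds have made 43% of their change in bond order at the transition state, on average: by that measure (under 40% early, over 60% late) it is central; where it lies on the way, in per cent of the stretch, is another measure. Along the path the bonds change in one stage.

How high is the transition state? The climb comes out as a barrier of 23.8 kcal/mol in electronic energy above the complex of the two partners at B3LYP-D3(BJ)/def2-SVP in the gas phase, beside a barrier of 25.1 kcal/mol in electronic energy above the complex of the two partners at ωB97M-V/def2-TZVP//B3LYP-D3(BJ)/def2-SVP in the gas phase.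

For C5-C4 and S1-O2 at the saddle point, at 53% of the stretch of the path in which the bonds change the electronic energy at B3LYP-D3(BJ)/def2-SVP in the gas phase is 23.8 kcal/mol above the complex of the two partners, with C5-C4 at 1.98 Å (bond order 0.44), S1-O2 at 2.34 Å (0.33).

At 53% of that stretch the path is not yet at its end: the energy there lies 25.3 kcal/mol above the minimum at the product end of the path. Across the step the calculation finds a -1.5 kcal/mol reaction energy in electronic energy between the minima at the two ends of the path at B3LYP-D3(BJ)/def2-SVP in the gas phase. On the same geometries the more reliable ωB97M-V/def2-TZVP gives this step a reaction energy of -14.8 kcal/mol.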